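The bonds to make and break in `C[C@@H:3]1[CH:4]=[C:2](c2ncco2)[CH2:1][C:5]1=[O:7]>>C/[CH:3]=[CH:4]/[C:2](c1ncco1)=[CH2:1].[C-:5]#[O+:7]`: C3-C5 breaks, C1-C5 breaks, and no bond forms between atoms that start apart. Everything else on my list is a change of order. C3-C4 rises to a double bond, C2-C1 rises to a double bond, C4-C2 drops to a single bond, and C5-O7 rises to a triple bond.

Now read the reactant properly. It is a five-membered ring, running C5, C3, C4, C2, C1 and back to C5. C5 is the ketone carbon and carries O7. C3 holds the methyl group and one hydrogen, and it is the one stereocentre as drawn. C1 is a methylene. C4 and C2 share the ring double bond, and C2 also carries the oxazole ring, attached through the oxazole carbon that stands between nitrogen and oxygen.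

Note to self: C5 has exactly two ring neighbours, C3 and C1, and the two bonds that break are those two, so C5 leaves with O7 and nothing else. What stays behind is a chain of four carbons: C3, C4, C2, C1. Each end of that chain has given up its bond to C5 and takes a double bond to its inner neighbour, C3 to C4 and C1 to C2. The ring double bond at C4-C2 becomes the single bond in the middle.

So one product is the diene `[CH2:1]=[C:2](/[CH:4]=[CH:3]/C)c1ncco1`, with the methyl group on C3, the oxazole on C2 and C1 as the terminal methylene. The C3-C4 double bond is drawn trans, and C3 is an alkene carbon there, so the stereocentre of the reactant is gone. The other product is carbon monoxide, `[C-:5]#[O+:7]`, drawn with the minus on C5 and the plus on O7. No bond of the oxazole ring is on my list. One molecule becomes two.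

How high is the barrier for taking C5 and O7 out of the ring?

Energies are electronic, at B3LYP-D3(BJ)/def2-SVP; the barrier is counted from the minimum at the reactant end of the path; each number in a solvent rests on single points at the gas-phase geometries and is set against the gas phase; 0.5 kcal/mol or less counts as about the same. The calculation finds a barrier of 50.5 kcal/mol in the gas phase for this step. In acetonitrile the conductor-like model raises the barrier by 2.0 kcal/mol and SMD raises it by 3.2 kcal/mol. In toluene the conductor-like model raises the barrier by 1.2 kcal/mol and SMD raises it by 2.4 kcal/mol. In the conductor-like model the barrier comes out 0.8 kcal/mol higher in acetonitrile than in toluene. By charge is meant the IAO charge. The labelled atoms are the five ring carbons C1, C2, C3, C4 and C5 and the ketone oxygen O7, and at them C3-C5 and C1-C5 break, C3-C4 and C2-C1 rise to double bonds, C4-C2 drops to a single bond and C5-O7 rises to a triple bond. Signs aside, the labelled atoms bear 0.41 e less charge at the transition state than at the reactant end of the path. Of every 100 steps computed alike whose labelled atoms bear over 0.10 e less charge, signs aside, at the transition state, acetonitrile in the conductor-like model lowers the barrier in 31, leaves it about the same in 36 and raises it in 33: this step is one of the 33 with the higher barrier; in SMD acetonitrile raises this step's barrier.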